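Which bonds have to be made, and which broken, to get from one side to the other in `C/[N:9]=[C:1](\c1ccc(OC(F)(F)F)cc1)[N:6]=[N+:8]=[N-:7]>>C[n:9]1[c:1](-c2ccc(OC(F)(F)F)cc2)[n:6][n:8][n:7]1`?

As drawn, from left to right, this step is an azide-tetrazole ring closure.

N9-N7 is the bond to be made, and the drawing marks no bond as broken outright. Start with the reactant, an open chain built around C1. C1 has three neighbours: N9 through a double bond, N6 through a single bond, and a carbon of a benzene ring. That ring carries a trifluoromethoxy group para to C1. N9 bears a methyl group and has a lone neighbour besides, C1. N6 opens the azide group, drawn as the chain N6, N8, N7 with a double bond between each pair of neighbours, a formal positive charge on N8 and a formal negative charge on N7.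

N9 and N7 are the two ends of this chain, and the new bond joins them. N9-N7 closes a ring of five atoms, N9, C1, N6, N8 and N7, all of them nitrogen but C1. That ring is the tetrazole of the product, which is drawn with no formal charges. N9 ends up with three neighbours: the methyl carbon, C1 and N7. Written with alternating bonds, the ring has a new arrangement at C1 and N6: N9-C1 drops to a single bond, C1-N6 rises to a double bond, and N6-N8 drops to a single bond.

Every structure stays as optimised in the gas phase; a solvent model changes the energy alone; barriers are heights above the reactant at its lowest located minimum; barriers are told in electronic energy, at B3LYP-D3(BJ)/def2-SVP.

For this step a barrier of 13.0 kcal/mol in the gas phase stands beside one of 12.7 kcal/mol in a conductor-like polarizable continuum model of toluene; that makes a shift of -0.3 kcal/mol.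

Looking at all 414 counted steps of this class, the shifts centre on a median of -0.6 kcal/mol, with eight of ten inside -0.9 kcal/mol to -0.2 kcal/mol; this step is one of the counted; it lies within that span.

For a further step that belongs to this class, the barrier in the gas phase less 0.6 kcal/mol serves as the estimate of the one in the conductor-like model of toluene, the margin being 0.4 kcal/mol, the span's greatest distance from the median; such a margin leaves the continuum model's own error aside; with 0.4 kcal/mol of margin on 0.6 kcal/mol, eight cases of ten share the sign of the shift, while its size runs from -0.9 kcal/mol to -0.2 kcal/mol.

Worked through for this step, 13.0 kcal/mol less 0.6 kcal/mol equals 12.4 kcal/mol, beside 12.7 kcal/mol computed in the conductor-like model of toluene; the two lie 0.3 kcal/mol apart, inside the margin; with nothing taken off the gap would be the same, 0.3 kcal/mol.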